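Look at one group, class, and nothing else: the aryl ring on the alkyne. In the 2-fluorophenyl member the alkyne is `CC#Cc1ccccc1F`, and in the pentafluorophenyl member it is `CC#Cc1c(F)c(F)c(F)c(F)c1F`. You count one fluorine on the ring against five, and the other partner, `C=[N+]([O-])C1CC1`, is the same in both.

Where does that ring sit relative to the reacting atoms? Take the labelled reaction of the 2-fluorophenyl member: `C1CC1[N+:3](=[CH2:6])[O-:9].C[C:1]#[C:2]c1ccccc1F>>C[C:1]1=[C:2](c2ccccc2F)[CH2:6][N:3](C2CC2)[O:9]1`. You can read two new bonds off it. C6-C2 forms from the methylene end, and O9-C1 forms from the oxygen, closing a five-membered ring of C1, C2, C6, N3 and O9. The aryl ring stands directly on C2, an atom that gains a bond, while C1 carries the methyl group.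

That leaves three questions for you. What happens to the barrier? What happens to C6-C2, at the carbon bearing the ring? And what happens to O9-C1, at the neighbouring carbon?

Energies first. What follows is electronic energy at ωB97M-V/def2-TZVP on geometries from B3LYP-D3(BJ)/def2-SVP in the gas phase, with each barrier counted from the complex of the two partners, wherever nothing else is named. Between the two members, going from the pentafluorophenyl member to the 2-fluorophenyl member raises the barrier in electronic energy above the complex of the two partners at ωB97M-V/def2-TZVP//B3LYP-D3(BJ)/def2-SVP in the gas phase by 2.3 kcal/mol, from 18.4 kcal/mol to 20.7 kcal/mol.

Now to the two transition states, where the five reacting atoms form a ring in each member. The changed group stands on C2. The bond to ask about is C6-C2. C6-C2 at the transition state of the pentafluorophenyl member, 2.22 Å, is longer than that bond at the transition state of the 2-fluorophenyl member, 2.18 Å.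

And O9-C1? To compare the bonds you need a convention: the bond orders are of Wiberg's kind, in the IAO basis, at B3LYP-D3(BJ)/def2-SVP. The two members are about the same in the O9-C1 distance, the mean share of their change in bond order that the two forming bonds have made and the synchronicity, all at the transition state.

Which of the new bonds has come further in each member? At the transition state of the 2-fluorophenyl member, C6-C2 and O9-C1 are about equally far along, and C6-C2 and O9-C1 are about equally far along at the transition state of the pentafluorophenyl member.

Where on the path do these saddle points lie? The transition state is early in both members.

And where does the step end, once the ring has closed? The reaction energy in electronic energy between the minima at the two ends of the path at ωB97M-V/def2-TZVP//B3LYP-D3(BJ)/def2-SVP in the gas phase for the 2-fluorophenyl member, -40.6 kcal/mol, is higher than that for the pentafluorophenyl member, -42.9 kcal/mol.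

How far does the effect on the barrier hang on the method? Set two barriers side by side and judge for yourself. The 2-fluorophenyl member has a barrier of 19.2 kcal/mol in electronic energy above the complex of the two partners at B3LYP-D3(BJ)/def2-SVP in the gas phase for the 2-fluorophenyl member. The pentafluorophenyl member has a barrier of 16.1 kcal/mol in electronic energy above the complex of the two partners at B3LYP-D3(BJ)/def2-SVP in the gas phase for the pentafluorophenyl member.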